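`CC[S@:4]([CH2:8][CH:9]=[CH2:1])=[N:2]C(C)=O`

Take the drawn reactant and read it atom by atom with me. S4 carries three things: an ethyl group, an allyl chain joined through C8, and a double bond to N2. N2 in turn bears an acetyl group. Along the chain, C8 is joined to C9, and C9 is double-bonded to the terminal carbon C1. Here is the reaction as drawn: `CC[S@:4]([CH2:8][CH:9]=[CH2:1])=[N:2]C(C)=O>>CC[S:4][N:2](C(C)=O)[CH2:1][CH:9]=[CH2:8]`. The step drawn here, read from left to right, is a [2,3] rearrangement of an allyl sulfilimine to an N-allyl sulfenamide. Compare the two sides and you can see what must happen. The C1-N2 bond forms and the C8-S4 bond breaks. C1-C9 and S4-N2 drop to single bonds and C9-C8 rises to a double bond. S4 and N2 stay joined, and the ethyl and acetyl groups stay where they are.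

What would you predict from this alone? The forecaster reasoned that the acetyl group would make N2 a poorer attacker and so raise the barrier. It reasoned that the weak allylic C8-S4 bond would make up for that. The forecaster weighed these two to guess the height of the barrier. The forecaster thought that the weaker bond would go first, so C8-S4 should break ahead of C1-N2. The forecaster expected an early transition state, since the step should release energy. The path should run in a single stage with no intermediate.

Now to the calculation. The level is B3LYP-D3(BJ)/def2-SVP in the gas phase and the energies are given in electronic energy, unless something else is named; a barrier is counted from the minimum at the reactant end of the path. The bond orders are of Wiberg's kind, in the IAO basis. Keep your eye on C1-N2 and C8-S4. At 2% of the stretch of the path in which the bonds change the electronic energy at B3LYP-D3(BJ)/def2-SVP in the gas phase is 6.6 kcal/mol above the minimum at the reactant end of the path, with C1-N2 at 2.77 Å (bond order 0.05), C8-S4 at 1.97 Å (0.77).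

Where does the transition state lie? The transition state lies at 45% of the stretch of the path in which the bonds change. The blind forecast that the transition state would be early does not hold: judged by how far the bond changes have come at the transition state, 45% on average (under 40% early, over 60% late), the transition state is central; the per cent of the stretch says where it lies on the way, which is another measure.

How high is that saddle point? The calculation gives a barrier of 24.7 kcal/mol in electronic energy above the minimum at the reactant end of the path at ωB97M-V/def2-TZVP//B3LYP-D3(BJ)/def2-SVP in the gas phase. Beside this stands a barrier of 14.5 kcal/mol in electronic energy above the minimum at the reactant end of the path at B3LYP-D3(BJ)/def2-SVP in the gas phase. The blind forecast of 21.0 kcal/mol for the barrier in electronic energy above the minimum at the reactant end of the path at B3LYP-D3(BJ)/def2-SVP in the gas phase lies 6.5 kcal/mol over the calculated value.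

Do C1-N2 and C8-S4 change together or one after the other? The blind forecast that C8-S4 would change before C1-N2 along the path holds: along the path C1-N2 lags behind C8-S4. Concerning the overall course, the forecast that the path would run in one stage holds: along the path the bonds change in one stage.

Look once more at C1-N2 and C8-S4. At 50% of the stretch of the path in which the bonds change the electronic energy at B3LYP-D3(BJ)/def2-SVP in the gas phase is 14.4 kcal/mol above the minimum at the reactant end of the path, with C1-N2 at 2.20 Å (bond order 0.36), C8-S4 at 2.52 Å (0.31). At 50% of that stretch the path is not yet at its end: the energy there lies 38.8 kcal/mol above the minimum at the product end of the path. The step has a reaction energy of -24.4 kcal/mol in electronic energy between the minima at the two ends of the path at B3LYP-D3(BJ)/def2-SVP in the gas phase. The def2-SVP basis is too small for the bonds of oxidised sulfur. This step's reaction energy is better taken from ωB97M-V/def2-TZVP, which on the same geometries gives -17.7 kcal/mol.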